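Trust nothing that cannot be read from the drawing, and begin at the reactant end of the path, where every bond is still as drawn on the left. The reaction as drawn is `CS(=O)(=O)[N:6]=[N+:3]=[N-:1].CO[CH:9]=[CH2:4]>>CO[C@@H:9]1[N:1]=[N:3][N:6](S(C)(=O)=O)[CH2:4]1`. As drawn, from left to right, this step is a 1,3-dipolar cycloaddition of an azide to an alkene. One molecule, `CS(=O)(=O)[N:6]=[N+:3]=[N-:1]`, carries a chain of three nitrogens: N6 is bonded to the sulfur of the methylsulfonyl group, N3 in the middle bears the formal positive charge, and N1 at the open end bears the formal negative charge. The other molecule, `[CH2:4]=[CH:9]OC`, has a double bond between C9 and C4; C9 carries the methoxy group and C4 is the methylene end. On the right stands `CO[C@H:9]1[CH2:4][N:6](S(C)(=O)=O)[N:3]=[N:1]1`, a ring of five atoms. Read it round: C9 is bonded to N1, N1 to N3, N3 to N6, N6 to C4, and C4 back to C9. C9 keeps the methoxy group and N6 keeps the methylsulfonyl group. Two bonds form, N6-C4 and N1-C9. N6-N3 drops to a single bond, and C4-C9 drops to a single bond. The drawing has N1 and N3 joined by a double bond on both sides.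

Which atoms end up joined is all a drawing can tell; heights and distances belong to the calculation, and each of them deserves a pointed question. Its terms come first: unless something else is named, barriers are counted from the complex of the two partners and given in electronic energy, in the gas phase, at B3LYP-D3(BJ)/def2-SVP. Its bond orders need a definition as well: bond orders are Wiberg bond orders in the IAO basis and charges are IAO charges.

Now take the two pairs of atoms that must join, N6 with C4 and N1 with C9. What distances separate them at a point on the climb? At 26% of the stretch of the path in which the bonds change, the electronic energy at B3LYP-D3(BJ)/def2-SVP in the gas phase is 19.3 kcal/mol above the complex of the two partners, with N6-C4 at 2.26 Å (bond order 0.19), N1-C9 at 2.39 Å (0.18).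

The atoms to press on next are the same four: N6, C4, N1 and C9. How high is the saddle point that they must cross? The calculation finds a barrier that comes to 21.2 kcal/mol in electronic energy above the complex of the two partners at B3LYP-D3(BJ)/def2-SVP in the gas phase. A second opinion comes as a barrier that comes to 25.6 kcal/mol in electronic energy above the complex of the two partners at ωB97M-V/def2-TZVP//B3LYP-D3(BJ)/def2-SVP in the gas phase. Where does the transition state lie on the path? 41% of the stretch of the path in which the bonds change lies before the transition state. How far have the two forming bonds come there? The two forming bonds have made 35% of their change in bond order at the transition state, on average: by that measure (under 40% early, over 60% late) it is early; where it lies on the way, in per cent of the stretch, is another measure. The path runs in one stage.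

The test now returns to N6-C4 and N1-C9. What lengths and bond orders do they reach toward the close of the stretch? At 98% of the stretch of the path in which the bonds change, the electronic energy at B3LYP-D3(BJ)/def2-SVP in the gas phase is 12.0 kcal/mol below the complex of the two partners, with N6-C4 at 1.54 Å (bond order 0.93), N1-C9 at 1.64 Å (0.86). The point at 98% of that stretch is not the path's end: its energy stands 8.0 kcal/mol above the minimum at the product end of the path. The whole path carries a reaction energy of -20.0 kcal/mol in electronic energy between the minima at the two ends of the path at B3LYP-D3(BJ)/def2-SVP in the gas phase.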